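A trifluoromethyl group and a methyl group cap the two ends of a three-atom chain, and a nitro group and a methyl group sit on the two alkene carbons of its partner: `C[N-:9][N+:3]#[C:8]C(F)(F)F.C/[CH:6]=[CH:5]/[N+](=O)[O-]>>C[N:9]1[N:3]=[C:8](C(F)(F)F)[C@@H:6](C)[C@@H:5]1[N+](=O)[O-]`.

As drawn, from left to right, this step is a 1,3-dipolar cycloaddition of a nitrile imine to an alkene.

What does each atom of the nitrile imine carry? In `C[N-:9][N+:3]#[C:8]C(F)(F)F`, N9 bears the methyl group and a formal negative charge. N3, the central atom, bears a formal positive charge; it has a single bond to N9 on one side and a triple bond to C8 on the other. C8 bears the trifluoromethyl group and has no hydrogen.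

What sits on the alkene? In `C/[CH:6]=[CH:5]/[N+](=O)[O-]`, a double bond joins C6 and C5, and the methyl and nitro groups are drawn trans across it. C6 bears the methyl group and one hydrogen. C5 bears the nitro group and one hydrogen, so the nitro nitrogen stands directly on a reacting carbon.

Which bonds change? Two bonds form and none breaks. C8-C6 forms, linking the carbon with the trifluoromethyl group to the carbon with the methyl group. N9-C5 forms, linking the nitrogen with the methyl group to the carbon with the nitro group. C6-C5 drops to a single bond.

What is new in the product? A five-membered ring has closed, with its two nitrogens adjacent. The carbon-nitrogen triple bond of the chain is now a double bond, and the formal charges on the chain are gone. C5 and C6 each bear their original group and hydrogen, and both are now stereocentres.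

The geometries come from B3LYP-D3(BJ)/def2-SVP; the barriers, electronic energies in the gas phase, count from the complex of the two partners. At B3LYP-D3(BJ)/def2-SVP the saddle point lies 4.0 kcal/mol below the separated molecules and above the complex to which they first bind, 9.9 kcal/mol below them: the barriers here count from that complex. One caution: in a basis of this size each partner borrows the other's basis functions once the two are close, which lowers the complex and the transition state by a few kcal/mol against the separated molecules (basis-set superposition).

Between B3LYP-D3(BJ)/def2-SVP and ωB97M-V/def2-TZVP this step's barrier moves by +3.0 kcal/mol: from 5.9 kcal/mol to 8.9 kcal/mol. Over 285 steps of the class, computed alike, that change has a median of +1.8 kcal/mol; its middle eight tenths run from +0.5 kcal/mol to +3.1 kcal/mol: this step lies inside that span. The barrier at B3LYP-D3(BJ)/def2-SVP with the class's median added came within 1.3 kcal/mol of the barrier at ωB97M-V/def2-TZVP in eight of ten or more of these steps: allow for as much on a next step of the class. For this step too the sum came within the allowance: 7.7 kcal/mol, 1.2 kcal/mol from its barrier at ωB97M-V/def2-TZVP; taken as it is, the barrier at B3LYP-D3(BJ)/def2-SVP misses that at ωB97M-V/def2-TZVP by 3.0 kcal/mol; this step is itself among the 285 steps counted.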